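`Clc1cncc(C[C:4](c2cccs2)=[O:1])c1.[RuH2:5]<-1<-2(<-[C-]#[O+])<-[P](C(C)C)(CC[NH:3]1CC[P]2(C(C)C)C(C)C)C(C)C`

The organic partner is a ketone, and its working centre is the carbonyl group O1-C4, where C4 is bound to a thiophene ring and to a methylene group carrying a chloropyridine ring. The ketone is bound to the metal by no atom in the drawing, and it stands as a separate molecule beside a ruthenium hydride complex. The whole step reads as follows: `Clc1cncc(C[C:4](c2cccs2)=[O:1])c1.[RuH2:5]<-1<-2(<-[C-]#[O+])<-[P](C(C)C)(CC[NH:3]1CC[P]2(C(C)C)C(C)C)C(C)C>>Clc1cncc(C[C@H:4](c2cccs2)[O-:1])c1.[RuH+:5]<-1<-2(<-[C-]#[O+])<-[P](C(C)C)(C(C)C)CC[NH:3]1CC[P]2(C(C)C)C(C)C`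

The step is the shift of a hydride from a pincer complex of ruthenium to a carbonyl group, as far as the ion pair. Reading the metal first, Ru5 carries H5 and a further hydride. The ligands on Ru5 at the start include carbon monoxide and an amine pincer with two diisopropylphosphino arms. The pincer holds Ru5 through N3 and through both phosphorus atoms, and N3 also carries H3. Both energies and geometries rest on the neural network potential OrbMol v2.

Within the ketone the atoms at work are C4 and O1, and on the complex they are H5 and H3. In the drawing C4-H5 forms while Ru5-H5 breaks. In the drawn end, O1 bears the negative charge and the metal fragment bears the positive charge.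

The drawing leaves some questions open. How do the partners lie at the outset? How far has H5 travelled at the top, and has H3 begun to reach O1? Where does H5 stay at the finish?

At the start the two drawn molecules form one complex. No bond lengths are given for the start and the end, as too few were checked. The top of the step is described by its distances and angles. C4-H5 stands at 1.63 Å at the top, and at the top Ru5-H5 reads 1.78 Å. O1···H3 is 2.06 Å at the top, and at the top N3-H3 is 1.02 Å. O1-C4 is 1.25 Å at the top, and at the top the angle Ru5-H5-C4 comes to 143°. The angle N3-H3-O1 is 144° at the top, and Ru5-N3 is 2.18 Å at the top.

At the finish C4 is a new stereocentre bearing O1, the former H5, the thiophene ring and the methylene group. The step ends at an ion pair, in which O1 is held by H3 on N3. The drawing leaves it out, but at the end H5 is still held by Ru5 as well.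

OrbMol v2 imitates ωB97M-V/def2-TZVPD; a small network taught at that level on like steps corrected the electronic energies. Zero-point energy is not part of the electronic energies, and a hydrogen moves in this step. Gas-phase electronic energy is meant, measured from the first minimum. The hydride shift faces a 7.7 kcal/mol barrier. Only one starting conformer and arrangement of the partners was followed. The second minimum sits 2.6 kcal/mol above the first, which leaves a return barrier of 5.1 kcal/mol. The earlier and later steps of the cycle were not calculated.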